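The forecaster thought first that the carbon end of one molecule looked open and reactive. The step as drawn is `COC(=O)C[N+:4](=[CH2:8])[O-:1].C1CC1[CH:2]=[CH2:3]>>COC(=O)C[N:4]1[CH2:8][C@H:2](C2CC2)[CH2:3][O:1]1`.

As drawn, from left to right, this step is a 1,3-dipolar cycloaddition of a nitrone to an alkene.

What do the drawn structures show? Partner A is `[CH2:8]=[N+:4]([O-:1])CC(=O)OC`, which bears O1, N4 and C8, and partner B is `[CH2:3]=[CH:2]C1CC1`, which bears C2 and C3. In partner A, C8 carries two hydrogens and a double bond to N4, which bears a formal positive charge, while O1 bears a formal negative charge. N4 also carries a chain that ends in the methyl ester. In partner B, C3 is the terminal carbon of the alkene and C2 bears the cyclopropyl group. The new bonds are C8-C2 and O1-C3, C8-N4 drops to a single bond, and C2-C3 drops to a single bond. The product is a five-membered ring of N4, C8, C2, C3 and O1.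

What might one foresee from this alone? The forecaster reasoned that the oxygen end of partner A should be the more nucleophilic one and that the carbon end should be the more electrophilic one. The forecaster judged the cyclopropyl group a weak donor on the alkene. It reasoned that with such a donor C8-C2 should be the shorter of the two forming bonds at the transition state and O1-C3 the longer. The forecaster concluded that both bonds would still be long at that point and that the transition state would be early. The forecaster argued that the entropy of bringing two molecules together would add to the free-energy barrier.

Does the path pass through any intermediate on its way to the ring? The path runs in one stage, and its saddle point has a single imaginary frequency of 411i cm-1. Of the stretching of the two forming bonds in the imaginary mode, C8-C2 makes up 61%.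

How far apart do the reacting atoms stand at that saddle point? The optimised structure has a C8-C2 distance of 2.14 Å at the transition state. The forecast of 2.20 Å for C8-C2 turned out 0.06 Å too long, which counts as a hit.

For the carbon-oxygen bond, the same structure has an O1-C3 distance of 2.14 Å. The forecast of 2.40 Å for O1-C3 turned out 0.26 Å too long. The product has a C8-C2 distance of 1.56 Å at the product end of the path and an O1-C3 distance of 1.43 Å.

How far have the bonds come at the saddle point? Charges are IAO charges and bond orders are Wiberg bond orders in the IAO basis, at B3LYP-D3(BJ)/def2-SVP. The two forming bonds show a C8-C2 bond order of 0.41 at the transition state and an O1-C3 bond order of 0.35. Within the partners, the bonds present from the start carry a C8-N4 bond order of 1.35, a C2-C3 bond order of 1.51 and an N4-O1 bond order of 1.20. On average the two forming bonds stand at 39% of their change in bond order, and the two bonds show a synchronicity of 0.93 at the transition state. The blind forecast that the transition state would be early holds: the saddle point is early.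

How much charge has passed from one molecule to the other at this point? The calculation places a net charge of -0.01 e on partner A at the transition state and a net charge of 0.01 e on partner B at the transition state. On the alkene, C3 carries -0.32 e on C3 at the reactant end of the path and then -0.23 e on C3 at the transition state. Its neighbour C2 carries -0.12 e on C2 at the reactant end of the path and then -0.16 e on C2 at the transition state.

Which pair of frontier orbitals faces the smaller gap? Partner A has the HOMO of partner A at -6.3 eV at B3LYP-D3(BJ)/def2-SVP and the LUMO of partner A at -0.9 eV at B3LYP-D3(BJ)/def2-SVP. Partner B has the HOMO of partner B at -6.6 eV at B3LYP-D3(BJ)/def2-SVP and the LUMO of partner B at 0.4 eV at B3LYP-D3(BJ)/def2-SVP. The gap from the HOMO of partner B to the LUMO of partner A at B3LYP-D3(BJ)/def2-SVP, 5.6 eV, is smaller than the gap from the HOMO of partner A to the LUMO of partner B at B3LYP-D3(BJ)/def2-SVP, 6.7 eV.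

What does it cost to bring the two partners into the shape of the saddle point? The energies need a common footing. The setting, unless another is named: free energy (low modes after Grimme, 1 atm), ωB97M-V/def2-TZVP//B3LYP-D3(BJ)/def2-SVP, the gas phase, with a barrier measured from the separated molecules. On the cost of reshaping each partner, the electronic distortion energy of partner B at B3LYP-D3(BJ)/def2-SVP in the gas phase, 8.9 kcal/mol, is smaller than that of partner A, 16.2 kcal/mol. Against that cost stands an electronic interaction energy of -16.8 kcal/mol between the two distorted partners at the transition state at B3LYP-D3(BJ)/def2-SVP in the gas phase.

What does the whole step deliver, and how high is the pass? From one side of the step to the other, the calculation arrives at a reaction energy that comes to -16.6 kcal/mol between the separate, relaxed molecules of the two sides, in free energy (low modes after Grimme, 1 atm) at ωB97M-V/def2-TZVP//B3LYP-D3(BJ)/def2-SVP in the gas phase. The bare electronic climb is a barrier that comes to 8.2 kcal/mol above the separated molecules, in electronic energy at B3LYP-D3(BJ)/def2-SVP in the gas phase. Counted in free energy, the climb is a barrier that comes to 28.8 kcal/mol above the separated molecules, in free energy (low modes after Grimme, 1 atm) at ωB97M-V/def2-TZVP//B3LYP-D3(BJ)/def2-SVP in the gas phase. The blind forecast of 25.5 kcal/mol for the barrier in free energy (low modes after Grimme, 1 atm) above the separated molecules at ωB97M-V/def2-TZVP//B3LYP-D3(BJ)/def2-SVP in the gas phase turned out 3.3 kcal/mol too low.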